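Which bonds have to be made and broken in `O=[N+]([O-])c1cccc([C:8]2=[CH:1][C:6](=[O:10])[C:7](=[O:2])[O:5]2)c1>>O=[N+]([O-])c1cccc([C:8]([CH:1]=[C:6]=[O:10])=[O:5])c1.[C-:7]#[O+:2]`, and what barrier does this step carry?

The step drawn here, read from left to right, is a loss of carbon monoxide from a furan-2,3-dione to an alpha-oxoketene.

O5-C7 and C7-C6 have to be broken, and no bond has to be made between atoms that are unbonded in the reactant. Both are single bonds of the five-membered ring, which runs O5, C7, C6, C1, C8 and back to O5. At C7 sits O2 as a carbonyl oxygen, and C7 has no partner beyond O5, C6 and O2. C6 bears O10 as a second carbonyl oxygen, on the ring position next to C7. C1 carries the one hydrogen of the ring and a double bond to C8. C8 is bonded to O5 and carries a phenyl ring with a nitro group in the meta position. Both bonds that break end at C7, and C7 leaves with O2 as the second product; C7-O2 rises from a double bond to the triple bond drawn there, with a formal negative charge on C7 and a formal positive charge on O2. In the open-chain product, O5 is bonded to C8 alone: O5-C8 rises to a double bond, a carbonyl group on the aryl ring. C1-C8 drops to a single bond, and C6-C1 rises to a double bond. C6 then carries two double bonds, one to C1 and one to O10, and has no other partner.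

No structure was relaxed in a solvent model: each such model acts on the gas-phase geometries as they are; one level serves throughout, B3LYP-D3(BJ)/def2-SVP, and the energies are electronic; the zero of every barrier is the reactant at its lowest located minimum.

For this step the calculation gives a barrier of 30.7 kcal/mol in a conductor-like polarizable continuum model of acetonitrile and of 31.9 kcal/mol in the SMD (solvation model based on density) continuum model of acetonitrile: the change of model shifts the barrier by +1.2 kcal/mol.

Looking at all 368 counted steps of this class, the same change of model shifts the barrier by +1.2 kcal/mol in the median, and by +0.9 kcal/mol to +1.5 kcal/mol in eight of ten; this step is one of the counted; it lies within that span.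

As for a further step of this class, to get the barrier in the SMD model of acetonitrile, add 1.2 kcal/mol to the one in the conductor-like model of acetonitrile; the margin that goes with the estimate is 0.3 kcal/mol, the farthest that the span runs from its median; the margin tells how well the one model's barrier can stand in for the other's, nothing on either model's accuracy.

For the step at hand, 30.7 kcal/mol plus 1.2 kcal/mol gives 31.9 kcal/mol, the very value computed in the SMD model of acetonitrile, to the tenth; without the 1.2 kcal/mol of the rule the gap is 1.2 kcal/mol.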